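`C[c:8]1o[c:2](C)[cH:5][cH:3]1.CC/[CH:1]=[N:9]/C`

C8 and C2 each carry a methyl group and flank the ring oxygen of `C[c:8]1o[c:2](C)[cH:5][cH:3]1`, while C3 and C5 carry hydrogens. In `CC/[CH:1]=[N:9]/C`, C1 carries an ethyl group and a hydrogen, and N9 carries a methyl group. The drawn step joins the two: `C[c:8]1o[c:2](C)[cH:5][cH:3]1.CC/[CH:1]=[N:9]/C>>CC[C@H:1]1[C@@:8]2(C)O[C@:2](C)([CH:5]=[CH:3]2)[N:9]1C`.

As drawn, from left to right, this step is a hetero-Diels-Alder reaction of a diene with a heterodienophile.

Which bonds change? Two bonds form, C8-C1 and C2-N9. C1-N9 drops to a single bond, C8-C3 drops to a single bond, C5-C2 drops to a single bond, and C3-C5 rises to a double bond. The path runs exo, through a transition state whose reacting atoms form a ring of six atoms.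

How high should the climb be? The forecaster reasoned that the furan ring must surrender its own stabilisation on the way to the transition state. It argued that the methyl groups on C8 and C2 would burden the forming bonds. It judged the carbon-nitrogen double bond unactivated, with a large frontier-orbital gap and weak polarization. The forecaster concluded that these features should push the barrier upward.

Should the step release energy? The forecaster reasoned that exchanging two pi bonds for two sigma bonds should be favourable. It expected the lost ring stabilisation and the bicyclic frame to cancel much of that gain, and it still expected a step that releases electronic energy.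

Unless something else is named, an energy here is an electronic energy at ωB97M-V/def2-TZVP on geometries from B3LYP-D3(BJ)/def2-SVP in the gas phase and a barrier is counted from the separated molecules. The calculation arrives at a barrier that comes to 27.4 kcal/mol above the separated molecules, in electronic energy at ωB97M-V/def2-TZVP//B3LYP-D3(BJ)/def2-SVP in the gas phase. The blind forecast of 30.0 kcal/mol for the barrier in electronic energy above the separated molecules at ωB97M-V/def2-TZVP//B3LYP-D3(BJ)/def2-SVP in the gas phase lies 2.6 kcal/mol over the calculated value.

What happens to that height as the kind of energy changes? With zero-point energy included, the climb stands at a barrier that comes to 29.0 kcal/mol above the separated molecules, in electronic energy with zero-point energy at ωB97M-V/def2-TZVP//B3LYP-D3(BJ)/def2-SVP in the gas phase. Enthalpy brings a barrier that comes to 28.0 kcal/mol above the separated molecules, in enthalpy at ωB97M-V/def2-TZVP//B3LYP-D3(BJ)/def2-SVP in the gas phase.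

The free energy of activation is the free-energy gap between the saddle point and the starting molecules, the quantity that governs the rate of the step. The harmonic treatment yields a barrier that comes to 42.6 kcal/mol above the separated molecules, in free energy (harmonic, 1 atm) at ωB97M-V/def2-TZVP//B3LYP-D3(BJ)/def2-SVP in the gas phase. Treating the low modes after Grimme yields a barrier that comes to 42.9 kcal/mol above the separated molecules, in free energy (low modes after Grimme, 1 atm) at ωB97M-V/def2-TZVP//B3LYP-D3(BJ)/def2-SVP in the gas phase. At the other standard state, the harmonic treatment comes to a barrier that comes to 40.7 kcal/mol above the separated molecules, in free energy (harmonic, 1 M) at ωB97M-V/def2-TZVP//B3LYP-D3(BJ)/def2-SVP in the gas phase. The low-mode treatment at that standard state comes to a barrier that comes to 41.0 kcal/mol above the separated molecules, in free energy (low modes after Grimme, 1 M) at ωB97M-V/def2-TZVP//B3LYP-D3(BJ)/def2-SVP in the gas phase.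

What do other levels make of the same geometries? One set of structures, the saddle point and the minima on both sides as optimised at B3LYP-D3(BJ)/def2-SVP, gives a barrier in electronic energy above the separated molecules in the gas phase of 25.2 kcal/mol at B3LYP-D3(BJ)/def2-SVP, 24.5 kcal/mol at M06-2X/6-31G(d), 28.0 kcal/mol at ωB97X-D/6-311+G(d,p) and 27.4 kcal/mol at ωB97M-V/def2-TZVP.

How far does each level sit from the level of the geometries? With B3LYP-D3(BJ)/def2-SVP as the reference, M06-2X/6-31G(d)//B3LYP-D3(BJ)/def2-SVP moves the barrier, counted from the separated molecules, by no more than 0.7 kcal/mol, in electronic energy in the gas phase: the two values count as about the same. With B3LYP-D3(BJ)/def2-SVP as the reference, ωB97X-D/6-311+G(d,p)//B3LYP-D3(BJ)/def2-SVP gives a barrier, counted from the separated molecules, that is 2.8 kcal/mol higher, in electronic energy in the gas phase.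

What does a continuum solvent do to the climb? Going from the gas phase to a conductor-like polarizable continuum model of acetonitrile at B3LYP-D3(BJ)/def2-SVP, in electronic energy, raises the barrier, counted from the separated molecules, by 1.4 kcal/mol. Next, going from the gas phase to the SMD (solvation model based on density) continuum model of acetonitrile at B3LYP-D3(BJ)/def2-SVP, in electronic energy, raises the barrier, counted from the separated molecules, by 1.9 kcal/mol. For the other solvent, going from the gas phase to a conductor-like polarizable continuum model of toluene at B3LYP-D3(BJ)/def2-SVP, in electronic energy, moves the barrier, counted from the separated molecules, by 0.8 kcal/mol: the two values count as about the same. Finally, going from the gas phase to the SMD (solvation model based on density) continuum model of toluene at B3LYP-D3(BJ)/def2-SVP, in electronic energy, raises the barrier, counted from the separated molecules, by 1.6 kcal/mol.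

Where does the step lead? The calculation reaches a reaction energy that comes to -4.0 kcal/mol between the separate, relaxed molecules of the two sides, in electronic energy at ωB97M-V/def2-TZVP//B3LYP-D3(BJ)/def2-SVP in the gas phase. The blind forecast of -12.0 kcal/mol for the reaction energy in electronic energy between the separate, relaxed molecules of the two sides at ωB97M-V/def2-TZVP//B3LYP-D3(BJ)/def2-SVP in the gas phase lies 8.0 kcal/mol under the calculated value. The path itself carries a reaction energy that comes to 1.0 kcal/mol between the minima at the two ends of the path, in electronic energy at ωB97M-V/def2-TZVP//B3LYP-D3(BJ)/def2-SVP in the gas phase. The geometry's own level assigns a reaction energy that comes to 7.2 kcal/mol between the minima at the two ends of the path, in electronic energy at B3LYP-D3(BJ)/def2-SVP in the gas phase.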